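The bonds that have to be made and broken are named by the atom labels of `[CH:5]#[N+:8][O-:9].COC[C:2](C(F)F)=[O:3]>>COC[C@@:2]1(C(F)F)[O:9][N:8]=[CH:5][O:3]1`. The step drawn here, read from left to right, is a 1,3-dipolar cycloaddition of a nitrile oxide to a carbonyl group. Two bonds have to be made, C5-O3 and O9-C2, and no bond is drawn as breaking outright. C5-N8 is drawn as a triple bond in the nitrile oxide `[CH:5]#[N+:8][O-:9]` and as a double bond in the product. O3-C2 is the double bond of the carbonyl group in `COCC(=O)C(F)F`, and it drops to a single bond. N8-O9 is drawn as a single bond on both sides of the arrow.

The nitrile oxide is an unbranched chain of three heavy atoms, C5, N8 and O9. C5 carries one hydrogen, N8 carries a formal positive charge and O9 a formal negative charge. The other partner is a ketone. Its carbonyl carbon C2 is bonded to O3 and to two carbon groups: a difluoromethyl group, whose carbon bears two fluorine atoms and one hydrogen, and a methoxymethyl group, whose methylene carbon links C2 to the ether oxygen and its methyl group. Neither group has a bond among those that change.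

Each end of the chain takes one end of the carbonyl group: carbon C5 bonds to oxygen O3, and oxygen O9 bonds to carbon C2. At the saddle point the reacting atoms C2, O3, C5, N8 and O9 form a ring of five atoms.

The product is a neutral five-membered ring with two oxygen atoms, one nitrogen and two carbons. C2 now bears O3, O9 and both carbon groups, and it is drawn with one defined configuration. C5 keeps its hydrogen and stands between O3 and N8.

Both barriers count from the separated molecules, at B3LYP-D3(BJ)/def2-SVP in the gas phase, with geometries and harmonic frequencies of that level; in this class two molecules meet at the saddle point. Zero-point energy is what a molecule's vibrations keep at absolute zero; a barrier takes in its change from starting point to saddle point. A correction of +1.7 kcal/mol leads from 10.3 kcal/mol in electronic energy to 12.0 kcal/mol with zero-point energy. Four in five of 47 counted reactions of the class show a correction from +0.7 kcal/mol to +1.7 kcal/mol, median +1.0 kcal/mol. For a further reaction of the class: its electronic barrier plus 1.0 kcal/mol, margin 0.7 kcal/mol: enough in at least four of five counted reactions. Here: 11.3 kcal/mol by the sum, 12.0 kcal/mol by the calculation: 0.7 kcal/mol apart, inside the margin.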